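`[CH2:5](N(C)C)[c:8]1n2c(cc(cc2)C)[n:2][c:4]1-[c:7]1[c:6](c(cc[cH:3]1)Br)[F:9]`

The part that moves here is the single bond C4-C7, which links the five-membered ring of a fused pair to a six-membered ring carrying bromine. Keep your eye on that link as you read the drawing: `[CH2:5](N(C)C)[c:8]1n2c(cc(cc2)C)[n:2][c:4]1-[c:7]1[c:6](c(cc[cH:3]1)Br)[F:9]`.

No bond forms or breaks: this is the passage of two joined aromatic rings through a common plane. What flanks the bond on each side? Around C4-C7, C6 bears a fluorine, C3 bears a hydrogen, C8 bears a methylene carbon and N2 is bare. Behind geometries and energies stands the neural network potential OrbMol v2. Which atoms meet as the rings go through? In the flat form C8 lines up with C3, and N2 with C6. Only this passage was computed, not the one that brings C8 past C6.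

Working from the drawing alone, the forecaster weighed the conjugation across C4-C7, which favoured a flat arrangement, against the crowding on both sides of the bond. The forecaster saw the main cost of the flat form in H3 pressing against H5, and judged it moderate because the exterior angles of a five-membered ring splay their substituents apart. A further, smaller cost was expected from the lone pairs of F9 and N2 repelling each other. Together these costs seemed to outweigh the conjugation gained, although the methylene group could rotate and the angles between the rings could open to give some relief. The minimum was therefore pictured as clearly twisted, keeping part of the overlap while easing both contacts. The barrier was judged modest, as this seemed the kinder of the flat orientations.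

Now turn to the calculation. The potential was built to copy ωB97M-V in def2-TZVPD. How far do the rings turn along the path? At the transition state the twist about C4-C7 comes to 8°; it is about 45° at the start and about 80° at the end. The torsion C8-C4-C7-C6 is 172° in the transition state. How did the forecast fare on the opening shape? The guess for the twist at the start, 42°, lay about 3° too narrow. How near do the atoms come on the first edge? On the edge where C8 faces C3, the closest contact at the transition state is H5···H3 at 1.98 Å. And on the opposite edge? Where N2 passes C6, the nearest approach is N2···F9 at 2.63 Å. What happens to the link itself? At the start C4-C7 is 1.47 Å, at the transition state 1.48 Å, at the end 1.48 Å. At the transition state the angle C4-C7-C3 comes to 122°; it is 121° at the start and 122° at the end.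

Now you can read the energies. Numbers mean gas-phase electronic energy, counted from the starting form. The path crosses a saddle point 4.9 kcal/mol above the start. The barrier belongs to a single initial conformer. Where does the path finish? The second minimum sits 1.5 kcal/mol above the first. That leaves a barrier of 3.4 kcal/mol for the way back. And what became of the forecast barrier? For the barrier the guess stood at 3.2 kcal/mol, 1.7 kcal/mol too low.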